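In `C/[CH:3]=[C:4](/[C:1](N)=N/N)[NH2:8]>>C[CH:3](/[C:1](N)=N/N)[C-:4]=[NH2+:8]`, as drawn, C3 carries a methyl group and one hydrogen, and C4 carries the amino nitrogen N8 and the carbon C1. A carbon-carbon bond forms, a carbon-carbon bond breaks, a carbon-nitrogen single bond becomes a double bond and a carbon-carbon double bond becomes a single bond: this step and the other members of its class, steps that start from one molecule, taken from a public data set and computed anew, share this pattern of bonds. The class takes in which changing bonds share an atom and leaves out all else in a structure; in size the members go up to 10 non-hydrogen atoms. The reactant is an open chain of four carbons: the methyl carbon, C3, C4 and C1. Its one carbon-carbon double bond joins C3 and C4. C1 bears an amino group of its own and a double bond to a nitrogen, which carries a further amino group through a nitrogen-nitrogen single bond. C1 changes its carbon partner: C1-C3 forms and C1-C4 breaks. In the same step C4-C3 drops to a single bond and C4-N8 rises to a double bond. At the saddle point C1, C3 and C4 form a ring of three atoms, and N8 lies outside it. In the product C3 bears C1 as a new neighbour; C4 has two neighbours, C3 and N8, no hydrogen and a formal negative charge, and N8 has two hydrogens and a formal positive charge. The two barriers are taken from the minimum at the reactant end of the path; one level serves throughout, B3LYP-D3(BJ)/def2-SVP in the gas phase, for geometries and harmonic frequencies too; in this class one molecule passes through the saddle point. The energy that vibrations keep at absolute zero, the zero-point energy, differs between starting point and saddle point: that difference is added to the electronic barrier. This step has an electronic barrier of 67.6 kcal/mol; with zero-point energy it stands at 65.8 kcal/mol: a correction of -1.8 kcal/mol. The class is counted over 110 steps: their median correction is -2.0 kcal/mol, and four in five of them fall between -2.6 kcal/mol and -1.6 kcal/mol; the step told here lies inside that range. On a further step of the class take 2.0 kcal/mol off the electronic barrier and keep a margin of 0.6 kcal/mol: that held in at least four of five counted steps. What the median correction gives here, 65.6 kcal/mol, misses the computed 65.8 kcal/mol by 0.2 kcal/mol: inside the margin.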